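Which bonds have to be made and broken in `CC(C)[C:1](=[O:6])[CH:9](O)[NH:3]C>>CC(C)[C:1]1([NH:3]C)[O:6][CH:9]1O`? N3-C1 forms, C9-O6 forms, C9-N3 breaks, and C1-O6 drops to a single bond. The drawn structures say where the atoms stand. On the left, C1 carries the isopropyl group and the carbonyl oxygen O6, and its neighbour C9 carries a hydroxyl group and the methylamino nitrogen N3. On the right, C1, O6 and C9 make a ring of three atoms, N3 stands on C1, and the hydroxyl group is still on C9. So the nitrogen changes carbon, and the oxygen gains a bond to the carbon that the nitrogen leaves, all in the same step. At the saddle point of this step, the reacting atoms form a ring of four atoms.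

A sceptic wants to know where the structures come from. The saddle point and the minima on both sides were optimised at B3LYP-D3(BJ)/def2-SVP, and every other level here is a single point on those geometries. A barrier is always a barrier at some level, so how far does this one differ from level to level? What does the dispersion term do to it? What does going to M06-2X/def2-TZVP do, and what does going to ωB97M-V/def2-TZVP do?

Before any number, the convention has to be plain. Unless something else is named, an energy here is an electronic energy at B3LYP-D3(BJ)/def2-SVP in the gas phase, and a barrier is counted from the minimum at the reactant end of the path.

Start with the dispersion term. At B3LYP-D3(BJ)/def2-SVP, in electronic energy, the D3(BJ) dispersion term moves the barrier, counted from the minimum at the reactant end of the path, by 0.9 kcal/mol, which counts as about the same. Then comes a level that differs in functional and in basis set alike. Going from B3LYP-D3(BJ)/def2-SVP to M06-2X/def2-TZVP//B3LYP-D3(BJ)/def2-SVP, in electronic energy in the gas phase, raises the barrier, counted from the minimum at the reactant end of the path, by 3.8 kcal/mol. The remaining level needs the same check. Going from B3LYP-D3(BJ)/def2-SVP to ωB97M-V/def2-TZVP//B3LYP-D3(BJ)/def2-SVP, in electronic energy in the gas phase, raises the barrier, counted from the minimum at the reactant end of the path, by 2.0 kcal/mol.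

A shift is only a difference, and the sceptic still asks for the barriers themselves, taken in the same order of levels. The barrier in electronic energy above the minimum at the reactant end of the path in the gas phase, always with the saddle point and the minima on both sides as optimised at B3LYP-D3(BJ)/def2-SVP, comes to 63.1 kcal/mol at B3LYP-D3(BJ)/def2-SVP, 64.0 kcal/mol at B3LYP/def2-SVP, 66.9 kcal/mol at M06-2X/def2-TZVP and 65.0 kcal/mol at ωB97M-V/def2-TZVP.

The barrier leaves one thing open: where does the path end? What lies between the two minima? The calculation arrives at a reaction energy of 23.9 kcal/mol in electronic energy between the minima at the two ends of the path at B3LYP-D3(BJ)/def2-SVP in the gas phase. Beside it stands a reaction energy of 24.0 kcal/mol in electronic energy between the minima at the two ends of the path at B3LYP/def2-SVP//B3LYP-D3(BJ)/def2-SVP in the gas phase. Then comes a reaction energy of 20.5 kcal/mol in electronic energy between the minima at the two ends of the path at M06-2X/def2-TZVP//B3LYP-D3(BJ)/def2-SVP in the gas phase. The last of the four is a reaction energy of 22.1 kcal/mol in electronic energy between the minima at the two ends of the path at ωB97M-V/def2-TZVP//B3LYP-D3(BJ)/def2-SVP in the gas phase.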